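Start with the drawing, `C=C/[CH:5]=[N+:2](/C)[O-:8].C[N:9]=[CH2:6]>>C=C[C@H:5]1[N:2](C)[O:8][CH2:6][N:9]1C`. What sits on the reacting atoms? C5 carries a hydrogen and a vinyl group, and a double bond joins it to N2. N2 carries a methyl group and O8; the formal positive charge stands on N2 and the negative charge on O8. Now the partner: C6 is a methylene end, a double bond joins it to N9, and N9 carries a methyl group.

As drawn, from left to right, this step is a 1,3-dipolar cycloaddition of a nitrone to an imine.

Which bonds change as drawn? Two bonds form, C5-N9 and O8-C6. C5-N2 drops to a single bond, and N9-C6 drops to a single bond. The product holds a ring of five atoms: C5, N2, O8, C6 and N9.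

Now three questions for you. How high is the barrier of this step? From which point do you count it? And what happens to the number when you keep the geometries and change the method?

Before any number, fix the convention: energies are given in electronic energy at ωB97M-V/def2-TZVP//B3LYP-D3(BJ)/def2-SVP in the gas phase, unless something else is named, and a barrier is counted from the separated molecules. This step has a barrier in electronic energy above the separated molecules at ωB97M-V/def2-TZVP//B3LYP-D3(BJ)/def2-SVP in the gas phase that comes to 14.0 kcal/mol.

From where else can you count? Two partners can start apart, or they can start from the complex that they form. Move the zero to that complex and you get a barrier in electronic energy above the complex of the two partners at ωB97M-V/def2-TZVP//B3LYP-D3(BJ)/def2-SVP in the gas phase that comes to 18.4 kcal/mol. And how far apart do the two zeros lie? Counted from the complex of the two partners the barrier in electronic energy at B3LYP-D3(BJ)/def2-SVP in the gas phase is 5.8 kcal/mol higher than counted from the separated molecules. The depth of the complex is no sharp number here: in a double-zeta basis close partners borrow each other's basis functions, and that lowers both the complex and the transition state by a few kcal/mol against the separated molecules.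

Now turn to the method. Keep the same structures and put the levels side by side. In the calculation, the barrier in electronic energy above the separated molecules in the gas phase, always with the saddle point and the minima on both sides as optimised at B3LYP-D3(BJ)/def2-SVP, comes to 12.0 kcal/mol at B3LYP-D3(BJ)/def2-SVP, 12.2 kcal/mol at B3LYP-D3(BJ)/6-31G(d), 11.4 kcal/mol at M06-2X/6-31G(d), 12.4 kcal/mol at ωB97X-D/def2-SVP and 14.0 kcal/mol at ωB97M-V/def2-TZVP. What does each change do against the level of the geometries? Take the basis set of the same functional: going from B3LYP-D3(BJ)/def2-SVP to B3LYP-D3(BJ)/6-31G(d)//B3LYP-D3(BJ)/def2-SVP, in electronic energy in the gas phase, moves the barrier, counted from the separated molecules, by 0.2 kcal/mol, which counts as about the same. Next comes a change of functional: going from B3LYP-D3(BJ)/def2-SVP to M06-2X/6-31G(d)//B3LYP-D3(BJ)/def2-SVP, in electronic energy in the gas phase, moves the barrier, counted from the separated molecules, by 0.6 kcal/mol, which counts as about the same. Then a third comparison, with the basis set of the geometries: going from B3LYP-D3(BJ)/def2-SVP to ωB97X-D/def2-SVP//B3LYP-D3(BJ)/def2-SVP, in electronic energy in the gas phase, moves the barrier, counted from the separated molecules, by 0.4 kcal/mol, which counts as about the same.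

Where does the step lead? It ends at the ring `C=C[C@@H]1N(C)CON1C`. The step has a reaction energy of -8.6 kcal/mol in electronic energy between the minima at the two ends of the path at B3LYP-D3(BJ)/def2-SVP in the gas phase. It also has a reaction energy of -15.6 kcal/mol in electronic energy between the minima at the two ends of the path at ωB97M-V/def2-TZVP//B3LYP-D3(BJ)/def2-SVP in the gas phase.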